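How high is the climb from this open chain to its ring? The step as drawn is `CCC[C:3]#[N+:9][C-:8](C)[C:6](C)=[O:2]>>CCC[c:3]1[n:9][c:8](C)[c:6](C)[o:2]1`. The step drawn here, read from left to right, is a ring closure of a C-acyl nitrile ylide to an oxazole.

On the left, a propyl group sits on C3, which is triple-bonded to N9. N9 bears the formal plus charge and is joined to C8, which bears the formal minus charge and a methyl group. C8 is joined to C6, and C6 carries a second methyl group and the carbonyl oxygen O2. The right side is a five-membered ring. The propyl group stays on C3, and the methyl groups stay on C8 and C6.

As drawn, one new bond forms, C3-O2, and none breaks. C3-N9 drops to a double bond, C6-O2 drops to a single bond, and C8-C6 rises to a double bond.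

How close must O2 come to C3 at the top of the climb? The optimised structure has C3-O2 measuring 2.46 Å at the transition state, and the finished ring has C3-O2 measuring 1.36 Å at the product end of the path.

By bond order is meant the Wiberg bond order in the IAO basis, by charge the IAO charge, at B3LYP-D3(BJ)/def2-SVP. How far has the new bond come by then? The calculation shows a bond order of 0.19 for C3-O2 at the transition state, and C3-O2 has covered 12% of the way to its product bond order. For the bonds already present, the same structure carries a bond order of 1.19 for C8-C6, a bond order of 2.13 for C3-N9 and a bond order of 1.62 for C6-O2. This is an early transition state.

Which end of the new bond changes its charge on the way up? The carbon end goes from a charge of 0.05 e on C3 at the reactant end of the path to a charge of 0.13 e on C3 at the transition state. The oxygen end goes from a charge of -0.46 e on O2 at the reactant end of the path to a charge of -0.47 e on O2 at the transition state.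

Now the climb itself. Unless something else is named, an energy here is an electronic energy at ωB97M-V/def2-TZVP on geometries from B3LYP-D3(BJ)/def2-SVP in the gas phase and a barrier is counted from the reactant at its lowest located minimum. The calculation arrives at a barrier that comes to 2.0 kcal/mol in electronic energy above the reactant at its lowest located minimum at ωB97M-V/def2-TZVP//B3LYP-D3(BJ)/def2-SVP in the gas phase.

And where does the step end? The ring closes with a -50.7 kcal/mol reaction energy in electronic energy between the reactant and the product, each at its lowest located minimum at ωB97M-V/def2-TZVP//B3LYP-D3(BJ)/def2-SVP in the gas phase.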